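Let us begin with what stands on the board: `Cc1ccc[n:2]c1.C=CC[CH2:8][Cl:7]>>C=CC[CH2:8][n+:2]1cccc(C)c1.[Cl-:7]`. On the left we have a six-membered ring with N2 in it, and one ring carbon lies between N2 and the carbon that carries the methyl group. We see only hydrogen on both ring carbons next to N2. The partner is an open chain: C8 is a methylene carbon bearing Cl7, its other neighbour is a second methylene, and that one carries the vinyl group. On the right, N2 bears the chain through C8 and a formal positive charge, and Cl7 stands alone as chloride. So N2-C8 forms and C8-Cl7 breaks.

As drawn, from left to right, this step is a Menshutkin-type alkylation of an azine at nitrogen by an alkyl halide.

What would someone expect from the structures alone? The forecaster reasoned that the methyl group would donate weakly and make N2 a somewhat better nucleophile than the parent ring. It reasoned that the methyl group would be too remote to get in the way of the attack. One would expect C8 to behave as a plain primary alkyl chloride, with the vinyl group neither conjugating nor getting in the way. The forecaster judged chloride to be a competent but not outstanding leaving group. The barrier should then be set mainly by the intrinsic cost of a ring nitrogen attacking a primary chloride with charge separating at the transition state. The methyl group should take a little off that cost. For the far end, the forecaster expected a cation and a free chloride that would both be well solvated by the dielectric. The new N2-C8 bond should make up much of the lost carbon-chlorine bond, and the forecaster expected a mildly downhill step.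

Now we turn to the calculation, and first we fix our terms: barriers are counted from the separated molecules; unless something else is named they are given in electronic energy, in a conductor-like polarizable continuum model of acetonitrile, at ωB97M-V/def2-TZVP//B3LYP-D3(BJ)/ma-def2-SVP (with p functions on hydrogen); the geometries were optimised in that medium too. The calculation finds a barrier of 19.1 kcal/mol in electronic energy above the separated molecules at ωB97M-V/def2-TZVP//B3LYP-D3(BJ)/ma-def2-SVP (with p functions on hydrogen) in a conductor-like polarizable continuum model of acetonitrile. On the height of the saddle point, the blind forecast of 23.0 kcal/mol for the barrier in electronic energy above the separated molecules at ωB97M-V/def2-TZVP//B3LYP-D3(BJ)/ma-def2-SVP (with p functions on hydrogen) in a conductor-like polarizable continuum model of acetonitrile came out 3.9 kcal/mol too high.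

From where do we count, though? The two partners also meet in a complex at the reactant end of the path, a minimum of its own, and from there we read a barrier of 22.5 kcal/mol in electronic energy above the complex of the two partners at ωB97M-V/def2-TZVP//B3LYP-D3(BJ)/ma-def2-SVP (with p functions on hydrogen) in a conductor-like polarizable continuum model of acetonitrile. How far apart do the two starting points lie at the geometry's own level? Counted from the complex of the two partners the barrier in electronic energy at B3LYP-D3(BJ)/ma-def2-SVP (with p functions on hydrogen) in a conductor-like polarizable continuum model of acetonitrile is 4.4 kcal/mol higher than counted from the separated molecules. One caution: in a basis of this size each partner borrows the other's basis functions once the two are close, which lowers the complex and the transition state by a few kcal/mol against the separated molecules (basis-set superposition).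

Now we hold the geometries still and swap only the method behind the energy. On the geometries optimised at B3LYP-D3(BJ)/ma-def2-SVP (with p functions on hydrogen), the saddle point's and those of the minima on both sides, the barrier in electronic energy above the separated molecules in a conductor-like polarizable continuum model of acetonitrile comes to 12.1 kcal/mol at B3LYP-D3(BJ)/ma-def2-SVP (with p functions on hydrogen), 14.6 kcal/mol at B3LYP-D3(BJ)/def2-TZVP, 20.5 kcal/mol at M06-2X/def2-TZVP and 19.1 kcal/mol at ωB97M-V/def2-TZVP.

Where does the step lead once chloride has left? The calculation reports a -13.7 kcal/mol reaction energy in electronic energy between the separate, relaxed molecules of the two sides at ωB97M-V/def2-TZVP//B3LYP-D3(BJ)/ma-def2-SVP (with p functions on hydrogen) in a conductor-like polarizable continuum model of acetonitrile. The blind forecast of -7.0 kcal/mol for the reaction energy in electronic energy between the separate, relaxed molecules of the two sides at ωB97M-V/def2-TZVP//B3LYP-D3(BJ)/ma-def2-SVP (with p functions on hydrogen) in a conductor-like polarizable continuum model of acetonitrile came out 6.7 kcal/mol too high. The path itself ends with a -17.4 kcal/mol reaction energy in electronic energy between the minima at the two ends of the path at ωB97M-V/def2-TZVP//B3LYP-D3(BJ)/ma-def2-SVP (with p functions on hydrogen) in a conductor-like polarizable continuum model of acetonitrile. The geometry's own method gives a -24.6 kcal/mol reaction energy in electronic energy between the minima at the two ends of the path at B3LYP-D3(BJ)/ma-def2-SVP (with p functions on hydrogen) in a conductor-like polarizable continuum model of acetonitrile.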